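Which bonds have to be made and broken among the labelled atoms of `CCOC(=O)[C:7]1=[C:1](C(=O)OC)[CH2:8][N:9]=[N:2][CH2:4]1>>CCOC(=O)[C:7]([C:1](C(=O)OC)=[CH2:8])=[CH2:4].[N:9]#[N:2]`? The step drawn here, read from left to right, is a retro-Diels-Alder loss of dinitrogen from a 3,6-dihydropyridazine to a diene. Take the breaking bonds to begin with: C8-N9 and C4-N2, the two carbon-nitrogen single bonds of the ring. Does a bond form between two atoms that were unconnected in the reactant? None does: every other change lies on a bond that the reactant already has. C8-C1 rises to a double bond. C7-C4 rises to a double bond as well. N2-N9, a double bond as drawn, rises to a triple bond. And C1-C7, the one carbon-carbon double bond of the ring, drops to a single bond.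

What does the reactant look like around those bonds? You have a six-membered ring of four carbons and two nitrogens, and you can walk round it as C7, C1, C8, N9, N2, C4 and back to C7. The two nitrogens are neighbours in the ring, and each is bonded to one methylene carbon: N9 to C8, N2 to C4. C8 and C4 each carry two hydrogens and no other group. What sits on the remaining two ring carbons? C7 bears an ethyl ester group and C1 bears a methyl ester group, each attached through its carbonyl carbon. The two esters differ in their alkyl part, and neither has a bond among those that change.

What is new on the right-hand side? The ring is gone. In its place stand two separate molecules: dinitrogen, and an open chain of four carbons with a methylene end at C4 and another at C8, while C7 and C1 in the middle of the chain keep their ester groups.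

Both barriers count from the reactant at its lowest located minimum, at B3LYP-D3(BJ)/def2-SVP, with geometries and harmonic frequencies of that level, as an ideal gas at 298.15 K and 1 atm; in this class one molecule passes through the saddle point. The Gibbs free energy of activation is the electronic barrier plus the changes in zero-point energy and thermal enthalpy, plus the entropy term, which is minus the temperature times the change in entropy. The barrier goes from 10.0 kcal/mol in electronic energy to 8.3 kcal/mol in free energy: by -1.7 kcal/mol. 337 reactions counted for the class: a median correction of -1.9 kcal/mol, four in five between -2.3 kcal/mol and -1.3 kcal/mol; here it lies inside that range. What to try on a further reaction of the class: take off 1.9 kcal/mol, allow a margin of 0.6 kcal/mol; at least four cases in five stayed inside that. Here: 10.0 kcal/mol less 1.9 kcal/mol leaves 8.1 kcal/mol, against 8.3 kcal/mol computed: 0.2 kcal/mol apart, inside the margin.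

How often such an estimate holds was counted on some computed cases of the class; for further cases it may hold less often.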